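`O=[C:2]=[C:8](Cl)Cl.C[C:7]#[C:3]C1CCCC1`

The single change between the two reactions is the group on C3 of the alkyne: cyclopentyl in `CC#CC1CCCC1` and 3-furyl in `CC#Cc1ccoc1`. Both groups are five-membered rings: the cyclopentyl ring is saturated and all carbon, and the 3-furyl ring holds one oxygen atom and two double bonds. Each alkyne meets the same partner, `O=[C:2]=[C:8](Cl)Cl`, and the cyclopentyl case is drawn as `O=[C:2]=[C:8](Cl)Cl.C[C:7]#[C:3]C1CCCC1>>C[C:7]1=[C:3](C2CCCC2)[C:2](=O)[C:8]1(Cl)Cl`. The 3-furyl case differs from it in that one group alone.

Two new bonds form in the step, C2-C3 and C8-C7. C8-C2 drops to a single bond, and C3-C7, a triple bond in the alkyne, is a double bond in the product. The product `C[C:7]1=[C:3](C2CCCC2)[C:2](=O)[C:8]1(Cl)Cl` holds a ring of four carbon atoms, with the carbonyl group on C2 and both chlorine atoms on C8. The varied group therefore sits directly on an atom that gains a bond, C3, and next to C7, the other alkyne carbon, which carries a methyl group in both members.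

What does the change on C3 do to the barrier? Which new bond has come further in each member, and where on the path does each transition state stand? Where does each step end?

For the energies, energies are given in electronic energy at ωB97M-V/def2-TZVP//B3LYP-D3(BJ)/def2-SVP in the gas phase and a barrier is counted from the separated molecules, unless something else is named. In these terms, going from the 3-furyl member to the cyclopentyl member lowers the barrier in electronic energy above the separated molecules at ωB97M-V/def2-TZVP//B3LYP-D3(BJ)/def2-SVP in the gas phase by 4.5 kcal/mol, from 14.6 kcal/mol to 10.1 kcal/mol.

Now the transition states, for which charges are IAO charges and bond orders are Wiberg bond orders in the IAO basis, at B3LYP-D3(BJ)/def2-SVP. The bond to ask about is C2-C3, formed at the carbon that bears the varied group. At the transition state of the 3-furyl member, C2-C3 is further along than C8-C7. For the other member the calculation gives the same answer: C2-C3 is further along than C8-C7 at the transition state of the cyclopentyl member. How far along the path do the two structures stand? In the calculation, the transition state is early in both members.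

The next bond is C8-C7, which ends on the neighbour of C3. Its progress, that of C2-C3 and the charges on the four reacting carbons can be set side by side, and the two members are about the same in the share of its change in bond order that C8-C7 has made, the share of its change in bond order that C2-C3 has made, the charge on C8, the charge on C2, the charge on C3 and the charge on C7, all at the transition state.

Where does the path end? For the two products, the reaction energy in electronic energy between the separate, relaxed molecules of the two sides at ωB97M-V/def2-TZVP//B3LYP-D3(BJ)/def2-SVP in the gas phase for the 3-furyl member, -59.5 kcal/mol, and that for the cyclopentyl member, -59.7 kcal/mol, are about the same.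

The method that supplied the geometries gives its own pair of barriers, and the barrier in electronic energy above the separated molecules at B3LYP-D3(BJ)/def2-SVP in the gas phase for the cyclopentyl member, 3.4 kcal/mol, is lower than that for the 3-furyl member, 8.2 kcal/mol.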